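`C1C[N+:7]([O-:9])=[CH:6]C1.C[N:4]=[CH2:8]`

The ring of reacting atoms at the saddle point has five members, C6, N7 and O9 from one molecule and N4 and C8 from the other: `C1C[N+:7]([O-:9])=[CH:6]C1.C[N:4]=[CH2:8]>>C[N:4]1[C@@H:6]2CCC[N:7]2[O:9][CH2:8]1`. The step drawn here, read from left to right, is a 1,3-dipolar cycloaddition of a nitrone to an imine. The nitrone `[O-:9][N+:7]1=[CH:6]CCC1` is cyclic: N7 carries the formal plus, O9 the formal minus, and C6, double-bonded to N7, carries one hydrogen; three methylene groups link C6 back to N7. The imine `[CH2:8]=[N:4]C` has a methyl group on N4 and a methylene end at C8. Two bonds form: C6-N4 and O9-C8. C6-N7 and N4-C8 each drop to a single bond. In `C[N:4]1[CH2:8][O:9][N:7]2CCC[C@@H:6]12` the formal charges are gone, the new ring shares C6-N7 with the nitrone's ring, and C6 is a stereocentre bearing one hydrogen. Both barriers count from the separated molecules, at B3LYP-D3(BJ)/def2-SVP in the gas phase, with geometries and harmonic frequencies of that level; in this class two molecules meet at the saddle point. The zero-point energy is the vibrational energy left at absolute zero; the saddle point's share less the starting point's is added to the electronic barrier. This step's barrier: 6.3 kcal/mol in electronic energy, 8.5 kcal/mol with zero-point energy; the correction is +2.2 kcal/mol. 64 steps counted for the class: a median correction of +2.0 kcal/mol, four in five between +1.6 kcal/mol and +2.2 kcal/mol; this step's correction lies at the upper end of that range. The rule to carry over: electronic barrier plus 2.0 kcal/mol gives the barrier with zero-point energy, within 0.4 kcal/mol for at least four in five counted steps. Tried on this step: 6.3 kcal/mol and 2.0 kcal/mol add up to 8.3 kcal/mol; the calculation gives 8.5 kcal/mol: 0.2 kcal/mol off, inside the margin.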